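Here is today's case on the board, to be read from left to right: `c1ccc([N-:4][N+:5]#[CH:1])cc1.CO[C:7](C)=[CH2:3]>>CO[C@:7]1(C)[N:4](c2ccccc2)[N:5]=[CH:1][CH2:3]1`. The forecaster judged that the chain C1, N5, N4 would make a reactive dipole and that the double bond C3-C7 would take it up readily. The step drawn here, read from left to right, is a 1,3-dipolar cycloaddition of a nitrile imine to an alkene. Partner A is `[CH:1]#[N+:5][N-:4]c1ccccc1`, which bears C1, N4 and N5, and partner B is `[CH2:3]=[C:7](C)OC`, which bears C3 and C7.

Now use your own eyes. Partner A has a hydrogen on C1 and a phenyl group on N4, with N5 between them. Partner B has a bare methylene end at C3, and C7 carries a methoxy group and a methyl group. Two bonds form, C1-C3 and N4-C7, and the product you see is a five-membered ring.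

Which end finds which? The forecaster reasoned that the methoxy group would push electron density onto C3. It reasoned that C3 would then attack C1 as the more electrophilic end of the dipole, and that N4 would close onto C7. Which new bond should run behind? The forecaster argued that N4-C7 should lag because of the two groups on C7, and that C1-C3 should be considerably shorter than N4-C7 at the transition state.

How high should the barrier be? The forecaster reasoned that a count from the complex of the two molecules would remove a good part of the cost of their meeting, and that lost rotational freedom and the substituents at C7 should add some cost back. And where on the path should the transition state stand? The forecaster concluded that an exothermic step of bond formation should have an early transition state with both forming bonds still long.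

Now to the calculation. The level is PBE0-D3(BJ)/def2-TZVP//B3LYP-D3(BJ)/def2-SVP in the gas phase, the energies are given in free energy (low modes after Grimme, 1 M) and a barrier is counted from the complex of the two partners, unless something else is named.

What do you find at the top of the path? The optimised structure has a single imaginary frequency of 347i cm-1. The path has a single stage. And the stretching in that mode? C1-C3 makes up 88% of the stretching of the two forming bonds in the imaginary mode, and N4-C7 makes up 12% of the stretching of the two forming bonds in the imaginary mode.

Take C1-C3 next. The geometry shows C1-C3 at 2.32 Å at the transition state, and the path closes with C1-C3 at 1.50 Å at the product end of the path. On this distance, the blind forecast of 2.20 Å for C1-C3 at the transition state turned out 0.12 Å too short, which counts as a hit. Now N4-C7: the optimised structure shows N4-C7 at 2.65 Å, and the path closes with N4-C7 at 1.48 Å at the product end of the path. The blind forecast of 2.65 Å for N4-C7 at the transition state turned out exactly right, which counts as a hit.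

A note on terms: the charges are IAO charges and the bond orders are of Wiberg's kind, in the IAO basis, at B3LYP-D3(BJ)/def2-SVP. The two forming bonds show C1-C3 with a bond order of 0.25 at the transition state and N4-C7 with a bond order of 0.11. Around them, the old framework shows C1-N5 with a bond order of 2.11, N5-N4 with a bond order of 1.39 and C3-C7 with a bond order of 1.59. How far along is each new bond? C1-C3 has covered 25% of the way to its product bond order, and N4-C7 has covered 12% of the way to its product bond order. On average the two forming bonds stand at 18% of their change in bond order. And the position of the transition state on the path? The blind forecast that the transition state would be early holds: the transition state is early.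

What does it cost to reach this geometry? The electronic distortion energy of partner A at B3LYP-D3(BJ)/def2-SVP in the gas phase, 11.6 kcal/mol, is larger than that of partner B, 3.6 kcal/mol. Against that stands an electronic interaction energy of -12.5 kcal/mol between the two distorted partners at the transition state at B3LYP-D3(BJ)/def2-SVP in the gas phase. And which frontier gap is the narrower one? The gap from the HOMO of partner B to the LUMO of partner A at B3LYP-D3(BJ)/def2-SVP, 4.7 eV, is smaller than the gap from the HOMO of partner A to the LUMO of partner B at B3LYP-D3(BJ)/def2-SVP, 6.9 eV.

What does a continuum around the molecules do to the climb? Going from the gas phase to the SMD (solvation model based on density) continuum model of toluene at B3LYP-D3(BJ)/def2-SVP, in electronic energy, moves the barrier, counted from the separated molecules, by 0.4 kcal/mol: the two values count as about the same. Going from the gas phase to a conductor-like polarizable continuum model of acetonitrile at B3LYP-D3(BJ)/def2-SVP, in electronic energy, raises the barrier, counted from the separated molecules, by 1.7 kcal/mol.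

For the whole step, the calculation arrives at a reaction energy of -54.3 kcal/mol at PBE0-D3(BJ)/def2-TZVP//B3LYP-D3(BJ)/def2-SVP in the gas phase, in free energy (low modes after Grimme, 1 M), between the minima at the two ends of the path.

Last comes the height you have been waiting for. On the geometries optimised at B3LYP-D3(BJ)/def2-SVP, the saddle point's and those of the minima on both sides, the barrier in free energy (low modes after Grimme, 1 M) above the complex of the two partners in the gas phase comes to 10.9 kcal/mol at B3LYP-D3(BJ)/def2-SVP, 9.7 kcal/mol at B3LYP-D3(BJ)/6-31G(d), 11.8 kcal/mol at B3LYP-D3(BJ)/def2-TZVP, 15.0 kcal/mol at ωB97X-D/def2-TZVP and 11.1 kcal/mol at PBE0-D3(BJ)/def2-TZVP. The blind forecast of 13.0 kcal/mol for the barrier in free energy (low modes after Grimme, 1 M) above the complex of the two partners at PBE0-D3(BJ)/def2-TZVP//B3LYP-D3(BJ)/def2-SVP in the gas phase turned out 1.9 kcal/mol too high, which counts as a hit.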